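Let us start with what the forecaster could see and what it could not. Every number of the calculation was hidden from it. In view were the structures, the bonds that change, the level, the medium and what was asked, and we write the reaction on the board: `C=C[N:6]=[N+:2]=[N-:1].CC(=O)OCC[C:8]#[CH:7]>>C=C[n:6]1[n:2][n:1][cH:7][c:8]1CCOC(C)=O`.

As drawn, from left to right, this step is a 1,3-dipolar cycloaddition of an azide to an alkyne.

Partner A is `C=C[N:6]=[N+:2]=[N-:1]`, which bears N1, N2 and N6, and partner B is `[CH:7]#[C:8]CCOC(C)=O`, which bears C7 and C8.

Let us read the drawing. On partner A, N6 bears the vinyl group, N1 is the terminal nitrogen and N2 stands between them. On partner B, C7 is the alkyne carbon that carries hydrogen, and C8 bears the two-carbon chain that ends in the ester group. The drawn product joins N6 to C8 and N1 to C7, so two bonds form. The product as drawn holds a five-membered ring.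

Now the forecaster's line of thought. The forecaster reasoned that the ester group stands too distant to act on the alkyne, and it judged the alkyne unactivated. The forecaster thought that the vinyl group would conjugate with the azide and slightly narrow its frontier gap, and it thought that the same conjugation would stabilise the reactant. The forecaster judged that neither feature should move the barrier much, and it guessed a figure for the barrier.

The forecaster reasoned that N6-C8 joins the substituted nitrogen to the substituted carbon, and it expected that pairing to give the longer of the two forming bonds. The forecaster reasoned that both forming bonds would still stand short of their final lengths. It expected partial bonding and partial distortion of both fragments, which would make the transition state central.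

Now we turn to the calculation. The saddle point of this step has a single imaginary frequency of 418i cm-1. Along the path the bonds change in one stage.

We take the pair of substituted atoms up on the board. The optimised structure has an N6-C8 distance of 2.24 Å at the transition state. The forecast of 2.30 Å for N6-C8 came out 0.06 Å too long, which counts as a hit.

Across the ring sit the two terminal atoms, and here the structure has an N1-C7 distance of 2.10 Å. The forecast of 2.15 Å for N1-C7 came out 0.05 Å too long, which counts as a hit.

The finished ring closes with an N6-C8 distance of 1.37 Å at the product end of the path and an N1-C7 distance of 1.36 Å.

How far have the bonds come at the saddle point? By bond order is meant the Wiberg bond order in the IAO basis, by charge the IAO charge, at B3LYP-D3(BJ)/def2-SVP. In those terms we find an N6-C8 bond order of 0.25 at the transition state and an N1-C7 bond order of 0.34. On the multiple bonds of the two partners we read an N2-N1 bond order of 2.11 and a C8-C7 bond order of 2.52. N6-C8 has made 21% of its change in bond order, and N1-C7 has made 25% of its change in bond order. On average the two forming bonds stand at 23% of their change in bond order. The same structure carries a synchronicity of 0.90 at the transition state. The blind forecast that the transition state would be central does not hold: the saddle point is early.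

Now for the energies, and we fix our conventions on the board. Unless something else is named, an energy here is an electronic energy with zero-point energy at ωB97M-V/def2-TZVP on geometries from B3LYP-D3(BJ)/def2-SVP in the gas phase and a barrier is counted from the separated molecules.

We begin with the frontier orbitals of the two molecules: the gap from the HOMO of partner A to the LUMO of partner B at B3LYP-D3(BJ)/def2-SVP, 6.7 eV, is larger than the gap from the HOMO of partner B to the LUMO of partner A at B3LYP-D3(BJ)/def2-SVP, 6.3 eV. At the saddle point, partner A has taken up 0.05 e of charge at the transition state, and partner B has given up 0.05 e of charge at the transition state.

What does the climb consist of? The 19.3 kcal/mol of electronic energy to distort partner A, the 8.4 kcal/mol of electronic energy to distort partner B and the electronic interaction energy of -17.0 kcal/mol between them add up to the barrier of 10.7 kcal/mol in electronic energy above the separated molecules at B3LYP-D3(BJ)/def2-SVP in the gas phase.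

For the step as a whole, the calculation has a reaction energy of -68.0 kcal/mol at ωB97M-V/def2-TZVP//B3LYP-D3(BJ)/def2-SVP in the gas phase, in electronic energy with zero-point energy, between the separate, relaxed molecules of the two sides.

The height we write down for this step is a 19.1 kcal/mol barrier at ωB97M-V/def2-TZVP//B3LYP-D3(BJ)/def2-SVP in the gas phase, in electronic energy with zero-point energy, above the separated molecules. The blind forecast of 24.0 kcal/mol for the barrier in electronic energy with zero-point energy above the separated molecules at ωB97M-V/def2-TZVP//B3LYP-D3(BJ)/def2-SVP in the gas phase came out 4.9 kcal/mol too high.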